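The forecaster saw the two drawn molecules, the list of bonds that change, and the level and medium of the question; it saw no energy, no length and no bond order. The reaction as drawn is `CC(=O)[C:4]#[N+:3][O-:5].FC(F)(F)[C:8]#[CH:6]>>CC(=O)[c:4]1[n:3][o:5][cH:6][c:8]1C(F)(F)F`. To name the two molecules, partner A is `CC(=O)[C:4]#[N+:3][O-:5]`, which bears N3, C4 and O5, and partner B is `[CH:6]#[C:8]C(F)(F)F`, which bears C6 and C8. In partner A the atoms C4, N3 and O5 stand in a row, with an acetyl group on C4 and the formal charges on N3 and O5. In partner B the triple bond joins C8, which carries the trifluoromethyl group, to C6, which carries a hydrogen. The new bonds are C4-C8 and O5-C6, and with them a five-membered ring closes, in which the acetyl group and the trifluoromethyl group stand on neighbouring atoms.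

The forecaster reasoned that the ring would close in a single event, with bonds reorganised and none cut outright. It thought that both substituents pull electron density and that neither molecule would act as a good donor. The forecaster concluded that this mismatch should push the barrier above that of unsubstituted partners. It also reasoned that joining the carbon end of the dipole to the substituted alkyne carbon would cost something extra, and that the orbital coefficients would pair poorly in this orientation. For the geometry, the forecaster pictured the carbon-carbon bond as the more advanced of the two; it mistook the dipole carbon for the more nucleophilic end, which in a nitrile oxide is the oxygen, and it took the substituted alkyne carbon for the more electrophilic one, though that is probably the terminal carbon. The carbon-oxygen contact was therefore expected to be the longer one. The forecaster judged that both contacts would remain long against the ring bonds of the product and that both molecules would be only mildly bent. From this, and from the heat it thought the ring closure should release, the forecaster inferred an early transition state.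

The geometry comes before the energies. At the saddle point the reacting atoms form a ring of five atoms, and the optimised structure has C4-C8 at 2.33 Å at the transition state. On this carbon-carbon contact, the forecast of 2.25 Å for C4-C8 came out 0.08 Å too short, which counts as a hit. The second contact appears as O5-C6 at 2.18 Å. The forecast of 2.35 Å for O5-C6 came out 0.17 Å too long. The guess that the carbon-oxygen contact would be the longer one did not hold. For reference, the finished ring shows C4-C8 at 1.44 Å at the product end of the path and O5-C6 at 1.33 Å.

How far the bonding has come is a question for bond orders, and here the bond orders are of Wiberg's kind, in the IAO basis and the charges are IAO charges, at B3LYP-D3(BJ)/def2-SVP. By this count C4-C8 stands at 21% of its change in bond order at the transition state, and O5-C6 stands at 20% of its change in bond order. The bonds inside the two partners stand at a C4-N3 bond order of 2.09, an N3-O5 bond order of 1.47 and a C8-C6 bond order of 2.57. The calculation also assigns a synchronicity of 0.98 at the transition state. As to charge flow between the molecules, partner A has given up 0.05 e of charge at the transition state. Regarding the place of the saddle point on the path, the blind forecast that the transition state would be early holds: the transition state is early.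

The energies need a convention: unless something else is named, an energy here is an electronic energy at ωB97M-V/def2-TZVP on geometries from B3LYP-D3(BJ)/def2-SVP in the gas phase, and a barrier is counted from the separated molecules. Ring closure is computed with a reaction energy in electronic energy between the separate, relaxed molecules of the two sides at ωB97M-V/def2-TZVP//B3LYP-D3(BJ)/def2-SVP in the gas phase that comes to -90.8 kcal/mol. At the level of the geometry, the climb can be taken apart: the 15.6 kcal/mol of electronic energy to distort partner A, the 9.2 kcal/mol of electronic energy to distort partner B and the electronic interaction energy of -16.9 kcal/mol between them add up to the barrier of 7.9 kcal/mol in electronic energy above the separated molecules at B3LYP-D3(BJ)/def2-SVP in the gas phase. The single-point energy on the same geometry yields a barrier in electronic energy above the separated molecules at ωB97M-V/def2-TZVP//B3LYP-D3(BJ)/def2-SVP in the gas phase that comes to 12.9 kcal/mol. For this height, the blind forecast of 13.0 kcal/mol for the barrier in electronic energy above the separated molecules at ωB97M-V/def2-TZVP//B3LYP-D3(BJ)/def2-SVP in the gas phase came out 0.1 kcal/mol too high, which counts as a hit.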